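How do the two partners `C[CH:9]=[N+:7]=[N-:5]` and `COc1ccc([N:2]=[C:3]=[S:6])cc1` join, where along the path does the transition state lie, and how high is the barrier?

Start with the groups on the reacting atoms. In the diazo compound, C9 carries a methyl group and one hydrogen and is double-bonded to N7. N7 carries the formal positive charge and is bonded in turn to the terminal N5, which carries the formal negative charge. In the isothiocyanate, C3 is the central atom of the group: it is double-bonded to S6 on one side and to N2 on the other. N2 bears a benzene ring with a methoxy group in the para position, and S6 is a terminal atom with nothing else on it.

The reaction as drawn is `C[CH:9]=[N+:7]=[N-:5].COc1ccc([N:2]=[C:3]=[S:6])cc1>>COc1ccc(/[N:2]=[C:3]2\[N:5]=[N:7][C@H:9](C)[S:6]2)cc1`. The step drawn here, read from left to right, is a 1,3-dipolar cycloaddition of a diazo compound to an isothiocyanate. This way round at the carbon-sulfur double bond is one of several ways in which these two partners could add: at either double bond of the isothiocyanate group, and either way round at each; calculation alone does not settle which way such partners take in an experiment.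

Reading the product side, C9-S6 and N5-C3 are the two new bonds, C9-N7 drops to a single bond, and S6-C3 drops to a single bond. The product holds a five-membered ring. In it, C3 keeps its double bond to N2, and C9 still bears the methyl group.

The path comes next. For the energies, unless something else is named, barriers are counted from the complex of the two partners and given in electronic energy, in the gas phase, at B3LYP-D3(BJ)/def2-SVP. For the bonds, bond orders are Wiberg bond orders in the IAO basis and charges are IAO charges.

Where along the path does the transition state lie? The transition state comes at 44% of the stretch of the path in which the bonds change. How high is it? The calculation gives a barrier that comes to 24.2 kcal/mol above the complex of the two partners, in electronic energy at B3LYP-D3(BJ)/def2-SVP in the gas phase. Beside it stands a barrier that comes to 24.6 kcal/mol above the complex of the two partners, in electronic energy at ωB97M-V/def2-TZVP//B3LYP-D3(BJ)/def2-SVP in the gas phase. How far have the two new bonds come at the transition state? The two forming bonds have made 37% of their change in bond order at the transition state, on average: by that measure (under 40% early, over 60% late) it is early; where it lies on the way, in per cent of the stretch, is another measure.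

The atoms to watch next are S6 and C9, and N5 and C3. Once 51% of the stretch of the path in which the bonds change lies behind, the electronic energy at B3LYP-D3(BJ)/def2-SVP in the gas phase has come to 23.4 kcal/mol above the complex of the two partners; C9-S6 measures 2.36 Å (bond order 0.48), N5-C3 measures 2.00 Å (0.47). Do C9-S6 and N5-C3 change together or one after the other? Along the path C9-S6 and N5-C3 change together.

Look again at C9-S6 and N5-C3. Once 98% of the stretch of the path in which the bonds change lies behind, the electronic energy at B3LYP-D3(BJ)/def2-SVP in the gas phase has come to 3.8 kcal/mol below the complex of the two partners; C9-S6 measures 1.96 Å (bond order 0.91), N5-C3 measures 1.51 Å (0.97). At 98% of that stretch the path is not yet at its end: the energy there lies 5.2 kcal/mol above the minimum at the product end of the path. The step has a reaction energy of -9.0 kcal/mol between the minima at the two ends of the path, in electronic energy at B3LYP-D3(BJ)/def2-SVP in the gas phase. B3LYP-D3(BJ)/def2-SVP puts this step's reaction energy too high: on the same geometries ωB97M-V/def2-TZVP gives -16.2 kcal/mol.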